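`Cl[C:6]([CH:3]=[C:7]=[O:9])=[O:5].Fc1ccc([C:10]#[CH:1])cc1>>Fc1ccc(-[c:10]2[c:7](=[O:9])[cH:3][c:6](Cl)[o:5][cH:1]2)cc1`

`Cl[C:6]([CH:3]=[C:7]=[O:9])=[O:5].C[Si](C)(C)[C:10]#[CH:1]>>C[Si](C)(C)[c:10]1[c:7](=[O:9])[cH:3][c:6](Cl)[o:5][cH:1]1`

The two reactions drawn here belong to one class: read from left to right, each is a [4+2] cycloaddition of an alpha-oxoketene with an alkyne to a 4H-pyran-4-one.

One group is swapped between the two drawings: the substituent on C10 of the alkyne, a 4-fluorophenyl group in the 4-fluorophenyl member and a trimethylsilyl group in the trimethylsilyl member. The 4-fluorophenyl group is a benzene ring joined to C10 through one ring carbon, with fluorine at the para position. The trimethylsilyl group is a silicon atom joined to C10 and carrying three methyl groups. Both members use the same alpha-oxoketene. Its C3 carries one hydrogen and sits between the ketene carbon C7, double-bonded to O9, and the acid chloride carbon C6, which holds the chlorine and is double-bonded to O5. Both alkynes are terminal: C1 carries a hydrogen and is triple-bonded to C10.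

In both members two bonds form, O5-C1 and C7-C10, and no bond breaks outright. C3-C7 drops to a single bond, O5-C6 drops to a single bond, and C6-C3 rises to a double bond. C1-C10 goes from a triple bond to a double bond. The swapped group therefore sits directly on a reacting atom: C10 gains a new bond to C7.

Each product has a six-membered ring containing one oxygen. In that ring, C7 carries O9 as a ketone, C6 keeps the chlorine beside the ring oxygen O5, C1 keeps its hydrogen, and C10 keeps the group.

The zero of both barriers is the separated molecules; all barriers here come from one level, B3LYP-D3(BJ)/def2-SVP, in the gas phase; one set of geometries, from B3LYP-D3(BJ)/def2-SVP, serves both kinds of energy, and the harmonic frequencies come from there too; no lower barrier is named where the two lie within 1.0 kcal/mol; a free energy here means 298.15 K and an ideal gas at 1 atm for every molecule; at the saddle point the two molecules move as one: of two molecules' translation and rotation only one molecule's is left, and the free energy counts that loss where the electronic energy does not.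

For the 4-fluorophenyl member the barrier in electronic energy is 20.3 kcal/mol, for the trimethylsilyl member it is 12.5 kcal/mol; between the two lies a gap of 7.8 kcal/mol, the trimethylsilyl member being the lower.

The 4-fluorophenyl member comes to a barrier of 33.1 kcal/mol in free energy, the trimethylsilyl member to one of 25.4 kcal/mol; between the two lies a gap of 7.7 kcal/mol, the trimethylsilyl member being the lower.

With the change of the kind of energy the 4-fluorophenyl member's barrier moves by +12.8 kcal/mol and the trimethylsilyl member's by +12.9 kcal/mol; with its sign, as the trimethylsilyl member's barrier less the 4-fluorophenyl member's, the gap reads -7.8 kcal/mol and then -7.7 kcal/mol: a move of 0.1 kcal/mol.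

For the 299 pairs counted in this class, which 216 reactions make up, a gap moves by 0.5 kcal/mol in the median where a barrier moves by 12.7 kcal/mol (sizes alone), and by 0.8 kcal/mol or less in eight pairs of ten; counted over the 196 pairs whose gap is called in electronic energy: the same order in free energy in 170, the other order in none, too close to call in 26; this pair is one of those counted.

Should a further pair of this class come up, the estimate of the gap in free energy is the gap in electronic energy, to within 0.8 kcal/mol in eight cases of ten; against a gap's 0.5 kcal/mol, a barrier's own median move is 12.7 kcal/mol: twice as much or more; how true the harmonic treatment is lies outside these numbers.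

Worked on this pair: a move of 0.1 kcal/mol, within the allowance of 0.8 kcal/mol; the pair's order holds: the trimethylsilyl member has the lower barrier in electronic energy and in free energy.

How often such an estimate holds was counted on some computed cases of the class; for further cases it may hold less often.

Outside that comparison, on the same geometries, the more reliable ωB97M-V/def2-TZVP gives electronic barriers of 27.4 kcal/mol for the 4-fluorophenyl member and 20.0 kcal/mol for the trimethylsilyl member.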